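`Cl[c:9]1o[cH:5][cH:3][cH:1]1.O=C/[CH:6]=[CH:8]/c1ccco1>>O=C[C@@H:6]1[C@@H:5]2O[C@@:9](Cl)([CH:1]=[CH:3]2)[C@H:8]1c1ccco1`

`Cl[c:9]1o[cH:5][cH:3][cH:1]1.CC/[CH:8]=[CH:6]/C=O>>CC[C@@H:8]1[C@@:9]2(Cl)O[C@H:5]([CH:3]=[CH:1]2)[C@H:6]1C=O`

Each of the two reactions drawn here, read from left to right, is a Diels-Alder reaction.

Single change between the two: the group on C8 is a 2-furyl ring in the 2-furyl member and an ethyl chain in the ethyl member. The rest of the drawing is the same in both. The diene in both members is a furan with chlorine on C9. Going round its ring: C9, C1, C3, C5, then the ring oxygen, which closes back to C9. Its drawn double bonds are C9-C1 and C3-C5. The other molecule in each member is an aldehyde with a trans double bond between C6 and C8, with the formyl group on C6 and the varied group on C8.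

Two bonds form in both reactions: C9-C8 and C5-C6. No bond breaks as drawn. C9-C1, C3-C5 and C8-C6 each drop to a single bond, and C1-C3 rises to a double bond.

The varied group sits directly on a reacting atom: C8 is the carbon that takes the new bond to C9, the carbon bearing chlorine. The furan ring of the 2-furyl group itself is untouched in the drawn reaction.

Each product is bicyclic: a six-membered carbon ring C9, C1, C3, C5, C6, C8, with the former furan oxygen bridging C5 and C9. Every substituent stays on its atom.

No lower barrier is named where the two lie within 1.0 kcal/mol; the barriers are given in electronic energy, in the gas phase; both levels use one set of geometries, optimised at B3LYP-D3(BJ)/def2-SVP; either member's barrier starts from the separated molecules.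

The 2-furyl member's barrier stands at 18.1 kcal/mol and the ethyl member's at 16.6 kcal/mol at B3LYP-D3(BJ)/def2-SVP; the ethyl member's is the lower by 1.5 kcal/mol.

The barriers at ωB97M-V/def2-TZVP are 19.9 kcal/mol for the 2-furyl member and 20.6 kcal/mol for the ethyl member: 0.7 kcal/mol apart, and so too close to call.

Between B3LYP-D3(BJ)/def2-SVP and ωB97M-V/def2-TZVP the two barriers move by +1.8 kcal/mol (the 2-furyl member) and +4.0 kcal/mol (the ethyl member); the ethyl member's barrier less the 2-furyl member's makes a gap of -1.5 kcal/mol before the change and of +0.7 kcal/mol after, a move of 2.2 kcal/mol.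

With 3,504 pairs of 3,747 reactions of this class counted, a single barrier moves by a median of 6.8 kcal/mol, the gap of a pair by a median of 0.4 kcal/mol, signs left aside; eight of ten gaps stay within 0.8 kcal/mol; the order that is called at B3LYP-D3(BJ)/def2-SVP, in 2,050 pairs, stands at ωB97M-V/def2-TZVP in 1,708, is turned round in 3 and is too close to call in 339; this pair is one of those counted.

Where a further pair of the class comes in, the gap at B3LYP-D3(BJ)/def2-SVP stands for the gap at ωB97M-V/def2-TZVP, give or take 0.8 kcal/mol in eight cases of ten; a barrier by itself moves by 6.8 kcal/mol in the median, at least twice as far as a gap (0.4 kcal/mol); these numbers leave aside how near either level comes to the truth.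

With 2.2 kcal/mol, the move of this pair's gap lies beyond the allowance of 0.8 kcal/mol; the pair's order, called at B3LYP-D3(BJ)/def2-SVP, comes too close to call at ωB97M-V/def2-TZVP.

How often such an estimate holds was counted on some computed cases of the class; for further cases it may hold less often.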